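Let us begin with what the drawing gives us. We put two molecules on the board, the diene `CO/[CH:4]=[CH:1]/[CH:7]=[CH2:5]` and the alkene `C[C:8]([N+](=O)[O-])=[CH2:3]`. In the diene the methoxy group sits on C4, one end of the chain C4, C1, C7, C5, and C5 at the other end is a methylene. In the alkene C8 carries both the nitro group and a methyl group, while C3 is a methylene end.

Two new carbon-carbon bonds must join these four end atoms, and we can pair them in two ways. One way is the ortho connection: `CO/[CH:4]=[CH:1]/[CH:7]=[CH2:5].C[C:8]([N+](=O)[O-])=[CH2:3]>>CO[C@H:4]1[CH:1]=[CH:7][CH2:5][CH2:3][C@@:8]1(C)[N+](=O)[O-]`. Here C5-C3 forms and C4-C8 forms, and the methoxy carbon ends up bonded to the nitro carbon. The other way is the meta connection: `CO/[CH:4]=[CH:1]/[CH:7]=[CH2:5].C[C:8]([N+](=O)[O-])=[CH2:3]>>CO[C@H:4]1[CH:1]=[CH:7][CH2:5][C@:8](C)([N+](=O)[O-])[CH2:3]1`. Here C5-C8 forms and C4-C3 forms, and C3 stands between the methoxy carbon and the nitro carbon in the new ring. On both connections C7-C1 rises to a double bond, while C5-C7, C1-C4 and C3-C8 each drop to a single bond. Each connection comes in an endo and an exo form, and that gives us four paths: endo ortho, exo ortho, exo meta and endo meta.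

What would someone expect from these structures alone? The forecaster reasoned that the methoxy group would push electron density into the diene and make C5 its most nucleophilic carbon. It reasoned that the nitro group would make C3 the most electrophilic carbon of the alkene. The forecaster expected the best match of polarities to join C5 to C3 and C4 to C8, and it expected a mismatch on the meta connection. The forecaster expected that the meta paths would have clearly higher barriers than the ortho paths. Within each connection the forecaster thought that the endo orientation would lower the barrier by a small margin through an electrostatic attraction between the nitro group and the diene. The forecaster judged that the barriers would rise in the order endo ortho, exo ortho, endo meta, exo meta.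

For the energies on the board, the level is ωB97M-V/def2-TZVP//B3LYP-D3(BJ)/def2-SVP in the gas phase and the energies are given in electronic energy, unless something else is named; a barrier is counted from the separated molecules. The blind forecast that the barriers would rise in the order the endo ortho path, the exo ortho path, the endo meta path and the exo meta path holds as far as the calculation tells them apart: in rising order of the barrier in electronic energy above the separated molecules at ωB97M-V/def2-TZVP//B3LYP-D3(BJ)/def2-SVP in the gas phase: the endo ortho path, 13.0 kcal/mol, and the exo ortho path, 13.6 kcal/mol, about the same; the endo meta path, 18.5 kcal/mol, and the exo meta path, 18.6 kcal/mol, about the same.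

We stay with the ortho pair for a moment: the barrier in electronic energy above the separated molecules at ωB97M-V/def2-TZVP//B3LYP-D3(BJ)/def2-SVP in the gas phase of the exo ortho path and that of the endo ortho path lie 0.6 kcal/mol apart, which counts as about the same. The endo ortho path and the exo ortho path lie too close to name a winner. Between the two endo paths, the barrier in electronic energy above the separated molecules at ωB97M-V/def2-TZVP//B3LYP-D3(BJ)/def2-SVP in the gas phase of the endo ortho path lies 5.5 kcal/mol below that of the endo meta path. Across all four paths we note a range of 5.6 kcal/mol between the lowest and the highest value of the barrier in electronic energy above the separated molecules at ωB97M-V/def2-TZVP//B3LYP-D3(BJ)/def2-SVP in the gas phase in the series.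

Each barrier now stands on the board beside its path, and we turn to the structures behind them. For what comes next, bond orders are Wiberg bond orders in the IAO basis, at B3LYP-D3(BJ)/def2-SVP. On the ortho connection we mark the forming bonds and find lengths of 2.03 Å for C5-C3 and 2.70 Å for C4-C8 at the transition state of the endo ortho path. Its exo partner has lengths of 2.04 Å for C5-C3 and 2.74 Å for C4-C8 at the transition state of the exo ortho path. C5-C3 is further along than C4-C8 at the transition state of the endo ortho path, and C5-C3 is further along than C4-C8 at the transition state of the exo ortho path. On the meta connection the calculation finds lengths of 2.34 Å for C5-C8 and 2.15 Å for C4-C3 at the transition state of the exo meta path. Its endo partner has lengths of 2.28 Å for C5-C8 and 2.15 Å for C4-C3 at the transition state of the endo meta path.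

How far have the forming bonds come? Counting by bond order, on average the two forming bonds stand at 31% of their change in bond order at the transition state of the endo ortho path, and on average the two forming bonds stand at 30% of their change in bond order at the transition state of the exo ortho path. On the meta connection, on average the two forming bonds stand at 34% of their change in bond order at the transition state of the exo meta path, and on average the two forming bonds stand at 36% of their change in bond order at the transition state of the endo meta path. The transition state is early in all four paths.

How evenly do the two forming bonds advance on each path? In rising order of the synchronicity at the transition state: the exo ortho path, 0.44, and the endo ortho path, 0.45, about the same; the exo meta path, 0.86, and the endo meta path, 0.88, about the same.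

Last, we look at the product side of the board, where each path closes its six-membered ring. In rising order of the reaction energy in electronic energy between the separate, relaxed molecules of the two sides at ωB97M-V/def2-TZVP//B3LYP-D3(BJ)/def2-SVP in the gas phase: the exo meta path, -44.4 kcal/mol, and the endo meta path, -44.1 kcal/mol, and the endo ortho path, -44.0 kcal/mol, and the exo ortho path, -44.0 kcal/mol, about the same.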